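Let us start with what the forecaster could see, and what stayed hidden. On the page were two drawn structures, the reactant `N[C:5](=O)[N+:8]([O-:9])=[CH2:6]` and the product `N[C:5](=O)[CH2:6][N:8]=[O:9]`, along with the list of bonds that change and the question to be answered. Hidden was every number of the calculation.

What do the drawings tell you? In the reactant, N8 carries three partners: the oxygen O9, the methylene carbon C6 and the carbonyl carbon C5 of the carbamoyl group. N8 bears a formal positive charge and O9 a formal negative one. In the product the carbamoyl carbon is attached to the methylene carbon, and the formal charges are gone. So C5-N8 breaks and C6-C5 forms. The drawn structures also show that N8-O9 rises to a double bond and that C6-N8 drops to a single bond. The carbamoyl group moves over by one atom, and C5, C6 and N8 make up a ring of three atoms while it does so.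

How did the forecaster get from there to its guesses? The forecaster pictured C5 bridging N8 and C6 in a single cyclic transition state. It reasoned that the migrating group would have to give up much of its bonding to N8 while its bonding to C6 was still being built, so the climb should be costly. On the geometry, the forecaster expected both bonds to be partial at the top, with C5-N8 stretched beyond a normal single bond and C6-C5 drawn in toward bonding distance. The forecaster judged that neither change would be close to complete, so it guessed a central transition state.

Now to the calculation. What does the geometry at the top look like? The calculation gives lengths of 2.10 Å for C6-C5 and 1.98 Å for C5-N8 at the transition state. For reference, it gives C5-N8 measuring 1.54 Å at the reactant end of the path and C6-C5 measuring 1.54 Å at the product end of the path. The saddle point has a single imaginary frequency of 609i cm-1, and the path runs in one stage.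

How far along are the two bonds? A word on definitions comes here: the bond orders are of Wiberg's kind, in the IAO basis and the charges are IAO charges, at B3LYP-D3(BJ)/def2-SVP. The calculation gives a C6-C5 bond order of 0.33 at the transition state and a C5-N8 bond order of 0.29. Counted as progress, C6-C5 has made 36% of its change in bond order, and C5-N8 has made 65% of its change in bond order. On average, the two forming and breaking bonds have made 50% of their change in bond order on average. The two bonds that only change their order are caught in between as well: the calculation gives an N8-O9 bond order of 1.47 and a C6-N8 bond order of 1.38.

How high is the climb? You need the convention for the energies: barriers are counted from the minimum at the reactant end of the path; unless something else is named they are given in electronic energy, in the gas phase, at ωB97M-V/def2-TZVP//B3LYP-D3(BJ)/def2-SVP. The calculation gives a 48.8 kcal/mol barrier in electronic energy above the minimum at the reactant end of the path at ωB97M-V/def2-TZVP//B3LYP-D3(BJ)/def2-SVP in the gas phase. For the step as a whole it gives a reaction energy of 7.9 kcal/mol in electronic energy between the minima at the two ends of the path at ωB97M-V/def2-TZVP//B3LYP-D3(BJ)/def2-SVP in the gas phase.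

Now take the guesses one at a time. On the forming bond: the blind forecast of 1.95 Å for C6-C5 at the transition state came out 0.15 Å too short, which counts as a hit. On the breaking bond: the forecast of 1.80 Å for C5-N8 came out 0.18 Å too short. On the place of the saddle point along the path: the blind forecast that the transition state would be central holds: the transition state is central. On the energy: the blind forecast of 36.0 kcal/mol for the barrier in electronic energy above the minimum at the reactant end of the path at ωB97M-V/def2-TZVP//B3LYP-D3(BJ)/def2-SVP in the gas phase came out 12.8 kcal/mol too low.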